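In `Br[C:4]#[N+:3][O-:5].CS[C:8](C)=[CH2:2]>>CS[C@@:8]1(C)[O:5][N:3]=[C:4](Br)[CH2:2]1` we have two new bonds to make, C4-C2 and O5-C8. Nothing is drawn as breaking outright, but the drawing changes elsewhere as well: C2-C8 drops to a single bond, and C4-N3, triple on the left, stands double on the right.

As drawn, from left to right, this step is a 1,3-dipolar cycloaddition of a nitrile oxide to an alkene.

Let us read the two molecules off the board. In the first, C4 carries the bromine and is bonded to N3, which carries O5. In the second, C2 is a methylene end, and C8 carries a methyl group and a sulfur that bears a second methyl group. Joining C4 to C2 and O5 to C8 closes a five-membered ring in the product, running C8, O5, N3, C4, C2, with the bromine still on C4 and both groups still on C8.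

The saddle point of this step, where the reacting atoms form a ring of five, and the minima on both sides are optimised at B3LYP-D3(BJ)/def2-SVP. Every other level we write up here is a single point on those same structures. Two questions stand open. How high does the saddle point lie? And how far does that number differ from one level to another?

Unless something else is named, an energy here is an electronic energy at B3LYP-D3(BJ)/def2-SVP in the gas phase and a barrier is counted from the separated molecules.

Let us begin with the basis set and leave the functional of the geometry's own level in place. In electronic energy in the gas phase, the change from B3LYP-D3(BJ)/def2-SVP to B3LYP-D3(BJ)/def2-TZVP//B3LYP-D3(BJ)/def2-SVP raises the barrier, counted from the separated molecules, by 2.0 kcal/mol. Now we leave the basis set in place and change the functional. In electronic energy in the gas phase, the change from B3LYP-D3(BJ)/def2-SVP to ωB97X-D/def2-SVP//B3LYP-D3(BJ)/def2-SVP raises the barrier, counted from the separated molecules, by 5.3 kcal/mol.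

With those two shifts on the board, we write down the barriers themselves, in the same order, the geometry's own level at the head. One set of structures, the saddle point and the minima on both sides as optimised at B3LYP-D3(BJ)/def2-SVP, gives a barrier in electronic energy above the separated molecules in the gas phase of 2.2 kcal/mol at B3LYP-D3(BJ)/def2-SVP, 4.2 kcal/mol at B3LYP-D3(BJ)/def2-TZVP and 7.5 kcal/mol at ωB97X-D/def2-SVP.

Now the other end of the path, where the ring of the product stands. What does each level give for that end? For `CS[C@]1(C)CC(Br)=NO1` the calculation has a reaction energy that comes to -53.2 kcal/mol between the separate, relaxed molecules of the two sides, in electronic energy at B3LYP-D3(BJ)/def2-SVP in the gas phase. Next on the board stands a reaction energy that comes to -49.4 kcal/mol between the separate, relaxed molecules of the two sides, in electronic energy at B3LYP-D3(BJ)/def2-TZVP//B3LYP-D3(BJ)/def2-SVP in the gas phase. The closing entry is a reaction energy that comes to -58.3 kcal/mol between the separate, relaxed molecules of the two sides, in electronic energy at ωB97X-D/def2-SVP//B3LYP-D3(BJ)/def2-SVP in the gas phase. Outside that comparison, ωB97M-V/def2-TZVP, which benchmarks usually find more accurate, gives this step a reaction energy of -60.3 kcal/mol on the same geometries. ωB97M-V/def2-TZVP also gives this step a barrier of 8.3 kcal/mol, though it may overshoot there.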